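I start at the reactant end, with both molecules still as drawn. One partner is ethane, `C[CH3:4]`. The other is `[H]/N=[C-:6]\[NH+:9]=[N:2]/C`. I read its chain atom by atom. C6 carries a formal negative charge and sits between an imine nitrogen and N9. N9 carries a formal positive charge and one hydrogen. N9 is drawn with a double bond to N2. N2 bears a methyl group.

Now the product, `[H]/N=[C:6](\[NH:9][NH:2]C)[CH2:4]C`. I compare it with the reactants and list what must happen. C4 is bonded to C6 in the product, so C4-C6 forms. The former H4 sits on N2 in the product, so N2-H4 forms. H4 has left its carbon, so C4-H4 breaks. N9-N2 drops to a single bond. The formal charges on C6 and N9 are gone in the product. The whole change written out is `C[CH3:4].[H]/N=[C-:6]\[NH+:9]=[N:2]/C>>[H]/N=[C:6](\[NH:9][NH:2]C)[CH2:4]C`.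

So ethane gives up a hydrogen at one end of the three-atom unit C6, N9, N2 and gains a carbon at the other end. That leaves me with questions. Does the path run in one stage or in several? Where on the path does the transition state lie? How far has the hydrogen travelled there, and where does the carbon-carbon distance stand? How high is the climb?

I settle conventions at this point and then move on. For what follows, charges are IAO charges and bond orders are Wiberg bond orders in the IAO basis. Also, energies are given in electronic energy at B3LYP-D3(BJ)/def2-SVP in the gas phase, unless something else is named, and a barrier is counted from the complex of the two partners.

I take the shape of the path as the opening question. In the calculation, the path has a single stage. There is no intermediate to look for. I go on to the saddle point.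

Where does it lie? On the computed path, the transition state lies at 40% of the stretch of the path in which the bonds change. What do I look at there? H4 sits between C4 and N2, and I want both of its distances. I also want the gap between C4 and C6. The optimised structures along the path show that at 40% of the stretch of the path in which the bonds change the electronic energy at B3LYP-D3(BJ)/def2-SVP in the gas phase is 25.4 kcal/mol above the complex of the two partners, with C4-C6 at 2.33 Å (bond order 0.27), N2-H4 at 1.43 Å (0.35), C4-H4 at 1.29 Å (0.58). For the two bonds to the hydrogen, C4-H4 and N2-H4 are about equally far along at the transition state. On the position of the saddle point, judged by how far the bond changes have come, the transition state is early.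

I move on toward the product end. What do I look at next? I want to know where H4 now stands relative to N2 and to C4. I want the carbon-carbon distance again. And I want the energy relative to the complex. Further along, at 76% of the stretch of the path in which the bonds change the electronic energy at B3LYP-D3(BJ)/def2-SVP in the gas phase is 9.1 kcal/mol below the complex of the two partners, with C4-C6 at 2.08 Å (bond order 0.74), N2-H4 at 1.03 Å (0.85), C4-H4 at 1.91 Å (0.05).

I leave the reader to set the two points side by side. One question is still open: the height of the climb. The geometry's own level yields a barrier of 25.4 kcal/mol in electronic energy above the complex of the two partners at B3LYP-D3(BJ)/def2-SVP in the gas phase. Single-point energies on the same geometries give a barrier of 25.0 kcal/mol in electronic energy above the complex of the two partners at ωB97M-V/def2-TZVP//B3LYP-D3(BJ)/def2-SVP in the gas phase.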